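The forecaster thought at once of a thermal ring closure along a conjugated chain of four atoms. The structures show that chain plainly. In the reactant `N[C:3](=[O:5])/[C:7](O)=[CH:1]/N` the carbonyl oxygen O5 is doubly bonded to C3, C3 is singly bonded to C7, and C7 is doubly bonded to C1. C3 carries an amino group, C7 a hydroxy group, and C1 an amino group and one hydrogen. In the product `N[C:3]1=[C:7](O)[C@H:1](N)[O:5]1` the two ends of the chain are joined, so a ring of four atoms closes. C1-O5 forms. C7-C1 drops to a single bond, C3-C7 rises to a double bond, and C3-O5 drops to a single bond. No bond breaks.

The forecaster reasoned that a small oxygen ring built from a carbonyl group and an olefin should lie clearly above the open chain in energy. It reasoned that such a closure should have a transition state resembling the product, and that the forming bond should already be fairly short there. The forecaster argued that the two amino groups push electron density into the chain while the carbonyl group accepts it, so that C1 would carry partial positive charge and O5 partial negative charge. This polarization was expected to help the two ends approach and to take something off the barrier. The forecaster concluded that the barrier would still stand above the range of easy thermal reactions.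

The calculation locates a transition state in which the reacting atoms form a ring of four atoms, and the path runs in one stage. A word on terms: by bond order is meant the Wiberg bond order in the IAO basis, by charge the IAO charge, at B3LYP-D3(BJ)/def2-SVP. At the saddle point the calculation gives C1-O5 measuring 1.88 Å at the transition state and C1-O5 with a bond order of 0.48. In terms of progress, C1-O5 has made 61% of its change in bond order. The other three ring bonds appear as C7-C1 with a bond order of 1.03, C3-C7 with a bond order of 1.45 and C3-O5 with a bond order of 1.20. In the closed ring the calculation gives C1-O5 measuring 1.56 Å at the product end of the path. For the polarity of the two ends in the open chain the calculation gives a charge of -0.01 e on C1 at the reactant end of the path and a charge of -0.52 e on O5. At the saddle point it gives a charge of 0.15 e on C1 at the transition state and a charge of -0.52 e on O5.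

The energies need a convention: unless something else is named, an energy here is an electronic energy at M06-2X/def2-TZVP on geometries from B3LYP-D3(BJ)/def2-SVP in the gas phase, and a barrier is counted from the minimum at the reactant end of the path. For the ring closure the calculation gives a reaction energy of 44.6 kcal/mol in electronic energy between the minima at the two ends of the path at M06-2X/def2-TZVP//B3LYP-D3(BJ)/def2-SVP in the gas phase. As for the height of the saddle point, on this one geometry the barrier in electronic energy above the minimum at the reactant end of the path in the gas phase comes to 51.3 kcal/mol at B3LYP-D3(BJ)/def2-SVP, 49.3 kcal/mol at ωB97M-V/def2-TZVP and 51.3 kcal/mol at M06-2X/def2-TZVP.

Now the verdicts, item by item. On the new bond: the blind forecast of 1.95 Å for C1-O5 at the transition state came out 0.07 Å too long, which counts as a hit. On the place of the saddle point along the path: the blind forecast that the transition state would be late holds: the transition state is late. On the energy: the blind forecast of 38.0 kcal/mol for the barrier in electronic energy above the minimum at the reactant end of the path at M06-2X/def2-TZVP//B3LYP-D3(BJ)/def2-SVP in the gas phase came out 13.3 kcal/mol too low.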